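`CC(=O)Oc1ccc(/[C:9](=[N:8]\C)[N:5]=[N+:3]=[N-:1])cc1`

As drawn, the atoms that react carry two groups between them. C9 is bonded to a benzene ring, to N8 by a double bond and to N5 by a single bond. N8 bears a methyl group. N5 opens a chain of three nitrogen atoms, running N5, N3, N1, with a formal positive charge on N3 and a formal negative charge on N1; neither N3 nor N1 bears a substituent. On the ring carbon opposite the one bonded to C9 stands an acetate ester group, joined to the ring through its single-bonded oxygen and separated from the reacting atoms by the benzene ring. The reactant, with these labels, is `CC(=O)Oc1ccc(/[C:9](=[N:8]\C)[N:5]=[N+:3]=[N-:1])cc1`.

The change takes place within this one molecule. The end of the nitrogen chain, N1, bonds to N8: N8-N1 forms, and this new bond closes a ring through C9 and the chain. In the same step, C9-N5 gains double-bond character, and N8-C9 and N5-N3 drop to single bonds. No bond breaks as drawn, and the formal charges on N3 and N1 are gone from the neutral product.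

That product is `CC(=O)Oc1ccc(-[c:9]2[n:8](C)[n:1][n:3][n:5]2)cc1`, a tetrazole: a five-membered ring of one carbon and four nitrogen atoms. Its atoms run round the ring in the order C9, N8, N1, N3, N5. The methyl group stays on N8, which is now a ring nitrogen. The benzene ring stays on C9, the one ring carbon, and the acetate ester group stands in its original place on that benzene ring, drawn the same on both sides of the arrow.

A card of this reaction's class is counted over 32 reactions that we have computed ourselves, each with a path that joins its two ends; each is, as drawn, an azide-tetrazole ring closure; all of them start from an N-methylbenzimidoyl azide with a group in the para position. At ωB97M-V/def2-TZVP//B3LYP-D3(BJ)/def2-SVP in the gas phase, all energies are electronic; a barrier counts from the minimum at the reactant end of the path. From 13.7 kcal/mol to 13.9 kcal/mol run the middle eight tenths of the card's barriers; the median of all is 13.8 kcal/mol. As an estimate for a member left out, the median of the others has a mean absolute error of 0.1 kcal/mol; for 100% of the members it lies within two kcal/mol. The card's estimate for this reaction, made without it, comes to 13.8 kcal/mol. The calculation gives a barrier of 13.8 kcal/mol. Among the card's barriers this one lies at the lower edge of the span that holds eight of ten. The estimate came out exactly right, to the tenth; the card's mean error is 0.1 kcal/mol. At the saddle point, for N8-N1 the card's middle eight tenths run from 2.19 Å to 2.20 Å, the card's estimate is 2.20 Å, the calculated length 2.20 Å. Judged by how far the bond changes have come, the transition state is early.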